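What, exactly, stands next to the reacting atoms? In `C[C:9](=[O:8])[C:1](C(F)(F)F)=[C:6]=[O:4]` the ketene carbon C6 is double-bonded to O4 and joined to C1. C1 carries a trifluoromethyl group and is also joined to C9, a carbonyl carbon with a methyl group and the oxygen O8. In `C[C:10]#[C:2]C` the carbons C2 and C10 share a triple bond, and each carries a methyl group. The reaction as drawn is `C[C:9](=[O:8])[C:1](C(F)(F)F)=[C:6]=[O:4].C[C:10]#[C:2]C>>C[c:9]1[o:8][c:10](C)[c:2](C)[c:6](=[O:4])[c:1]1C(F)(F)F`. Two bonds form: O8-C10 and C6-C2. C1 sits between C9 and C6, so O8, C9, C1 and C6 make a chain of four atoms, and C2 and C10 add two more. The drawn product holds a six-membered ring.

The step drawn here, read from left to right, is a [4+2] cycloaddition of an alpha-oxoketene with an alkyne to a 4H-pyran-4-one.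

From the structures alone, the forecaster reasoned that C6 would be the most electrophilic site of the system. It expected the trifluoromethyl group on C1 to sharpen that further. The two methyl groups should make the alkyne a donor, and C2 should then attack C6. The forecaster expected O8 to close onto C10 only once that contact had formed. The path should thus run in two stages through a single transition state. That transition state should sit in the middle of the coordinate, with C6-C2 partly formed and O8 still distant from C10. The forecaster reasoned that bending both partners would cost energy. It expected the electrophilic ketene and the strong pull toward the ring to keep the barrier in check.

Now to the calculation. Energies are given in electronic energy at B3LYP-D3(BJ)/def2-SVP in the gas phase, unless something else is named, and a barrier is counted from the complex of the two partners. The charges are IAO charges and the bond orders are of Wiberg's kind, in the IAO basis.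

Where do C6 and C2 stand, and O8 and C10, on the way up? At 26% of the stretch of the path in which the bonds change the electronic energy at B3LYP-D3(BJ)/def2-SVP in the gas phase is 19.5 kcal/mol above the complex of the two partners, with O8-C10 at 2.43 Å (bond order 0.06), C6-C2 at 2.03 Å (0.32).

Where does the transition state lie? The transition state lies at 35% of the stretch of the path in which the bonds change. In the calculation the climb to it comes out as a barrier of 24.7 kcal/mol in electronic energy above the complex of the two partners at ωB97M-V/def2-TZVP//B3LYP-D3(BJ)/def2-SVP in the gas phase. Beside it stands a barrier of 20.2 kcal/mol in electronic energy above the complex of the two partners at B3LYP-D3(BJ)/def2-SVP in the gas phase. The blind forecast of 17.0 kcal/mol for the barrier in electronic energy above the complex of the two partners at B3LYP-D3(BJ)/def2-SVP in the gas phase lies 3.2 kcal/mol under the calculated value.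

On the position of that saddle point: the blind forecast that the transition state would be central does not hold: judged by how far the bond changes have come at the transition state, 27% on average (under 40% early, over 60% late), the transition state is early; the per cent of the stretch says where it lies on the way, which is another measure.

Do C6-C2 and O8-C10 change together or one after the other? The blind forecast that C6-C2 would change before O8-C10 along the path holds: along the path O8-C10 lags behind C6-C2. Can that be checked bond by bond? C6-C2 reaches half of its change at 38% of the stretch of the path in which the bonds change, and O8-C10 reaches half of its change at 67% of that stretch. As for the shape of the path, the blind forecast that the path would run in two stages does not hold: along the path the bonds change in one stage.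

How close are O8 and C10, and C6 and C2, near the close of the stretch? At 98% of the stretch of the path in which the bonds change the electronic energy at B3LYP-D3(BJ)/def2-SVP in the gas phase is 18.9 kcal/mol below the complex of the two partners, with O8-C10 at 1.45 Å (bond order 0.97), C6-C2 at 1.49 Å (1.00).

At 98% of that stretch the path is not yet at its end: the energy there lies 34.3 kcal/mol above the minimum at the product end of the path. The calculation gives a -53.2 kcal/mol reaction energy in electronic energy between the minima at the two ends of the path at B3LYP-D3(BJ)/def2-SVP in the gas phase.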